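`N/[N:6]=[N:7]\[CH2:4][C:9](=O)O`

Student: How high does the carboxyl group have to climb to get from C4 to N6 in `N/N=N\CC(=O)O`, and what does the saddle point look like?

Tutor: Let us take it as a forecaster took it, who saw the two drawn structures, the list of changing bonds, the level and the medium, and no number at all. The reaction is `N/[N:6]=[N:7]\[CH2:4][C:9](=O)O>>N[N:6]([N:7]=[CH2:4])[C:9](=O)O`. In the reactant the carboxyl carbon C9 is bonded to the methylene carbon C4, which is bonded to N7, and N7 is doubly bonded to N6, which bears the amino group. In the product `[CH2:4]=[N:7][N:6](N)[C:9](=O)O` C9 is bonded to N6. Between the two pictures C4-C9 breaks and C9-N6 forms. As drawn, C4-N7 rises to a double bond and N6-N7 drops to a single bond. The four reacting atoms C9, C4, N7 and N6 make up a ring of four atoms at the transition state.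

From these structures the forecaster reasoned that a carbon group shifting between the two ends of a three-atom unit would be poorly bonded to both ends in so small a ring. It thought that the carboxyl carbon could take up some electron density as its old bond stretches, and that the amino group should help N6 attack. The forecaster judged that this help would be slight, so it expected a costly barrier. For the geometry, the forecaster pictured the migrating carbon roughly evenly shared between its two partners, with the new bond expected to be the shorter of the two since bonds to nitrogen should be shorter than bonds to carbon. With the bonding thought to be balanced, the forecaster guessed a central transition state.

Now the calculation, geometry first. At the saddle point it gives 1.66 Å for C9-N6 and 2.08 Å for C4-C9 at the transition state. A word on terms: by bond order is meant the Wiberg bond order in the IAO basis, by charge the IAO charge, at B3LYP-D3(BJ)/def2-SVP on the data set's geometries. The calculation assigns a bond order of 0.66 for C9-N6 at the transition state and a bond order of 0.40 for C4-C9. On how far each has come: C9-N6 has made 58% of its change in bond order, and C4-C9 has made 60% of its change in bond order. The two bonds within the three-atom unit show a bond order of 1.31 for C4-N7 and a bond order of 1.51 for N6-N7.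

Now your question about the height needs an energy, and with it a convention: what follows is electronic energy at B3LYP-D3/TZVP in the gas phase wherever nothing else is named, with each barrier counted from the reactant as the data set optimised it on its own. The RGD1 data set reports no path followed from this saddle point at a DFT level; it assigned the saddle point to this reaction with a trained classifier; the energies, at B3LYP-D3/TZVP, are the set's own, and the bond orders and charges are ours, at B3LYP-D3(BJ)/def2-SVP on the set's geometries. For the forward step the calculation gives a barrier in electronic energy at B3LYP-D3/TZVP in the gas phase (above the reactant as the data set optimised it on its own) that comes to 66.4 kcal/mol. Between the two sides it gives a reaction energy in electronic energy at B3LYP-D3/TZVP in the gas phase (between the molecules of the two sides, each as the data set optimised it on its own) that comes to 6.2 kcal/mol. For the way back it gives a reverse barrier in electronic energy at B3LYP-D3/TZVP in the gas phase (above the product as the data set optimised it on its own) that comes to 60.2 kcal/mol.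

That leaves the verdicts, item by item. On the height: the blind forecast of 55.0 kcal/mol for the barrier in electronic energy at B3LYP-D3/TZVP in the gas phase (above the reactant as the data set optimised it on its own) was 11.4 kcal/mol too low. On the forming bond: the blind forecast of 1.95 Å for C9-N6 at the transition state was 0.29 Å too long. On the breaking bond: the forecast of 2.05 Å for C4-C9 was 0.03 Å too short, which counts as a hit. On the position of the saddle point: the blind forecast that the transition state would be central holds: the saddle point is central.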